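In the step `C=CCc1ccc(O)c(O[C@@H]2O[C@H](CO[C@@H]3OC[C@:5](CO)([O:8][C:9](C)=[O:3])[C@H:6]3O)[C@@H](O)[C@H](O)[C@H]2O)c1>>C=CCc1ccc(O)c(O[C@@H]2O[C@H](CO[C@@H]3OC[C:5](CO)=[C:6]3O)[C@@H](O)[C@H](O)[C@H]2O)c1.C[C:9](=[O:8])[OH:3]`, C5 is a ring carbon that bears the acetate oxygen O8, a hydroxymethyl group and the ring methylene, which is bonded to the ring oxygen. Its neighbour C6 bears a hydroxyl group and H6, and it is joined to the ring carbon that holds the ring oxygen and an exocyclic ether oxygen. That ring, as drawn, has five members: four carbons and one oxygen. The acetate group consists of O8, C9, the carbonyl oxygen O3 and a methyl group. Read left to right, the step is a loss of acetic acid from an acetate. O3-H6 forms, while C5-O8 and C6-H6 break. C5-C6 becomes a double bond in the ring, O8-C9 turns into a double bond in acetic acid, and C9-O3 falls to a single bond.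

From the structures one would expect C5 to develop cationic character as its bond to O8 stretches. The forecaster reasoned that all three carbon neighbours of C5 would withdraw electron density and destabilize this cation. The forecaster concluded that the barrier should be raised. The hydroxyl group on C6 should make H6 slightly more acidic, and the forecaster judged that this would only partly compensate. An electron-poor cationic centre should demand more help from proton transfer, and the forecaster expected H6 to lie about equally between C6 and O3.

The reactant has C5-O8 measuring 1.46 Å at the reactant end of the path and C6-H6 measuring 1.09 Å at the path's reactant end. The saddle point shows 1.38 Å for O3-H6 and 2.14 Å for C5-O8 and 1.27 Å for C6-H6. On the product side, the calculation returns O3-H6 measuring 0.99 Å in the path's last minimum. On the forming bond, the blind forecast of 1.32 Å for O3-H6 at the transition state proved 0.06 Å too short. The forecast of 1.30 Å for C6-H6 lay 0.03 Å too long.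

The bond orders are of Wiberg's kind, taken from GFN2-xTB. The saddle point carries O3-H6 with a bond order of 0.31 at the saddle, C5-O8 with a bond order of 0.23 and C6-H6 with a bond order of 0.51. Within the acetate group it has C9-O3 with a bond order of 1.44 and O8-C9 with a bond order of 1.47, and the ring has C5-C6 with a bond order of 1.28.

How high does this saddle point lie? Behind both energies and geometries stands OrbMol v2 (a neural network potential). The potential aims to copy ωB97M-V with def2-TZVPD. A small network trained on like steps at the potential's target DFT level corrected each electronic energy. The scale is gas-phase electronic energy, from the minimum on the reactant side. The calculation assigns the step a barrier that comes to 49.2 kcal/mol. The blind forecast of 47.0 kcal/mol for the barrier lay 2.2 kcal/mol too low. The step closes with a reaction energy of 1.3 kcal/mol, between the two end minima, the products staying together as one complex. The barrier belongs to a single initial conformer. Zero-point energy is left out of the electronic energies, and a hydrogen moves in this step. The drawing leaves out a hydrogen bond from the former H6 to a bridging oxygen, present at the end. A hydrogen bond that is not drawn joins a hydroxyl hydrogen to O8 at the transition state and at the end.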